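One bond has to form and one has to break in `C[C:8](=[CH2:4])[CH2:2][S@@:1](C)=[N:6]C(=O)C#N>>C[C:8]([CH2:4][N:6](C(=O)C#N)[S:1]C)=[CH2:2]`: C4-N6 forms and C2-S1 breaks. C8-C2 rises to a double bond, and C4-C8 and S1-N6 each drop to a single bond. S1 keeps its methyl group and stays joined to N6, and N6 keeps its carbonyl group, which carries the cyano group. The step drawn here, read from left to right, is a [2,3] rearrangement of an allyl sulfilimine to an N-allyl sulfenamide.

How high is the saddle point between these two structures, and what does the word barrier stand for once a kind of energy and a zero have been named? What follows is electronic energy at ωB97M-V/def2-TZVP on geometries from B3LYP-D3(BJ)/def2-SVP in the gas phase, with each barrier counted from the reactant at its lowest located minimum, wherever nothing else is named. The path from `C=C(C)C[S@@](C)=NC(=O)C#N` to `C=C(C)CN(SC)C(=O)C#N` crosses a 26.7 kcal/mol barrier in electronic energy above the reactant at its lowest located minimum at ωB97M-V/def2-TZVP//B3LYP-D3(BJ)/def2-SVP in the gas phase.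

What takes the place of that value when the bare electronic energy gives way to the next kind? Zero-point energy comes in next, and the calculation has a 25.5 kcal/mol barrier in electronic energy with zero-point energy above the reactant at its lowest located minimum at ωB97M-V/def2-TZVP//B3LYP-D3(BJ)/def2-SVP in the gas phase. Going from electronic energy to electronic energy with zero-point energy at B3LYP-D3(BJ)/def2-SVP in the gas phase lowers the barrier, counted from the reactant at its lowest located minimum, by 1.2 kcal/mol. Enthalpy is the next kind along, with a 25.3 kcal/mol barrier in enthalpy above the reactant at its lowest located minimum at ωB97M-V/def2-TZVP//B3LYP-D3(BJ)/def2-SVP in the gas phase. Going from electronic energy to enthalpy at B3LYP-D3(BJ)/def2-SVP in the gas phase lowers the barrier, counted from the reactant at its lowest located minimum, by 1.4 kcal/mol.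

And the free energy? Its low modes can be treated in two ways. The harmonic treatment yields a 25.9 kcal/mol barrier in free energy (harmonic, 1 atm) above the reactant at its lowest located minimum at ωB97M-V/def2-TZVP//B3LYP-D3(BJ)/def2-SVP in the gas phase. Going from electronic energy to free energy (harmonic, 1 atm) at B3LYP-D3(BJ)/def2-SVP in the gas phase moves the barrier, counted from the reactant at its lowest located minimum, by 0.8 kcal/mol: the two values count as about the same. The treatment after Grimme yields a 25.7 kcal/mol barrier in free energy (low modes after Grimme, 1 atm) above the reactant at its lowest located minimum at ωB97M-V/def2-TZVP//B3LYP-D3(BJ)/def2-SVP in the gas phase.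

What does the standard state add? The standard state of a free energy names the pressure or concentration at which each species is taken to stand when that free energy is counted, and for a dissolved species it is a concentration. The harmonic count at the concentration standard has a 25.9 kcal/mol barrier in free energy (harmonic, 1 M) above the reactant at its lowest located minimum at ωB97M-V/def2-TZVP//B3LYP-D3(BJ)/def2-SVP in the gas phase. Going from electronic energy to free energy (harmonic, 1 M) at B3LYP-D3(BJ)/def2-SVP in the gas phase moves the barrier, counted from the reactant at its lowest located minimum, by 0.8 kcal/mol: the two values count as about the same. The count after Grimme at that standard has a 25.7 kcal/mol barrier in free energy (low modes after Grimme, 1 M) above the reactant at its lowest located minimum at ωB97M-V/def2-TZVP//B3LYP-D3(BJ)/def2-SVP in the gas phase.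

From where is all this counted? Every value so far shares one zero. The path itself sets out from a minimum at its own end, and that point is a starting point in its own right. From there the calculation reaches a 25.4 kcal/mol barrier in electronic energy above the minimum at the reactant end of the path at ωB97M-V/def2-TZVP//B3LYP-D3(BJ)/def2-SVP in the gas phase.

Where does the step lead? The step has a reaction energy of -16.5 kcal/mol in electronic energy between the minima at the two ends of the path at ωB97M-V/def2-TZVP//B3LYP-D3(BJ)/def2-SVP in the gas phase. The calculation also has a reaction energy of -24.7 kcal/mol in electronic energy between the minima at the two ends of the path at B3LYP-D3(BJ)/def2-SVP in the gas phase.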